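Start with what sits on the reacting atoms. The dipole `[CH2:2]=[N+:8]=[N-:1]` has a bare methylene carbon, C2, joined to the central nitrogen N8, and N8 is joined to the terminal nitrogen N1. The alkene `[CH2:3]=[C:7](C)S(C)(=O)=O` has an unsubstituted methylene end, C3, and a carbon C7 that carries both a methyl group and a methylsulfonyl group. In the product `C[C@:7]1(S(C)(=O)=O)[CH2:3][CH2:2][N:8]=[N:1]1` two new bonds, C2-C3 and N1-C7, close a ring of five atoms, and C7 ends up with four different neighbours.

The forecaster reasoned that the sulfonyl group pulls electron density out of the alkene. It thought that the two groups on C7 would add somewhat to the climb, but that the pull of the sulfonyl group would keep the barrier small. For the reaction energy the forecaster argued that two pi bonds are traded for two sigma bonds, which should release a good deal of energy. It expected the fully substituted C7 to take a small part of that release away again.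

Now to the energies: what follows is electronic energy at ωB97M-V/def2-TZVP on geometries from B3LYP-D3(BJ)/def2-SVP in the gas phase wherever nothing else is named, with each barrier counted from the separated molecules. For the saddle point the calculation finds a barrier of 11.8 kcal/mol in electronic energy above the separated molecules at ωB97M-V/def2-TZVP//B3LYP-D3(BJ)/def2-SVP in the gas phase. On that climb, the blind forecast of 12.0 kcal/mol for the barrier in electronic energy above the separated molecules at ωB97M-V/def2-TZVP//B3LYP-D3(BJ)/def2-SVP in the gas phase was 0.2 kcal/mol too high, which counts as a hit. As for the energy of the whole step, the blind forecast of -37.0 kcal/mol for the reaction energy in electronic energy between the separate, relaxed molecules of the two sides at ωB97M-V/def2-TZVP//B3LYP-D3(BJ)/def2-SVP in the gas phase was 4.9 kcal/mol too high.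

That first barrier is only one way of quoting this saddle point. With the vibrations of the nuclei counted in, going from electronic energy to electronic energy with zero-point energy at B3LYP-D3(BJ)/def2-SVP in the gas phase raises the barrier, counted from the separated molecules, by 2.0 kcal/mol. The enthalpy of activation is the heat content of the transition state minus that of the starting materials, thermal energy included. Here the same saddle point shows a barrier of 12.9 kcal/mol in enthalpy above the separated molecules at ωB97M-V/def2-TZVP//B3LYP-D3(BJ)/def2-SVP in the gas phase. The next kind is the free energy, and in its harmonic form the result is a barrier of 25.1 kcal/mol in free energy (harmonic, 1 atm) above the separated molecules at ωB97M-V/def2-TZVP//B3LYP-D3(BJ)/def2-SVP in the gas phase. Treating the softest vibrations differently gives a barrier of 25.6 kcal/mol in free energy (low modes after Grimme, 1 atm) above the separated molecules at ωB97M-V/def2-TZVP//B3LYP-D3(BJ)/def2-SVP in the gas phase. A change of standard state leaves a barrier of 23.7 kcal/mol in free energy (low modes after Grimme, 1 M) above the separated molecules at ωB97M-V/def2-TZVP//B3LYP-D3(BJ)/def2-SVP in the gas phase.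

The other choice is where the count begins. The two partners can first settle into a complex, and from there the computed climb is a barrier of 17.1 kcal/mol in electronic energy above the complex of the two partners at ωB97M-V/def2-TZVP//B3LYP-D3(BJ)/def2-SVP in the gas phase. In free energy, from this second starting point, one finds a barrier of 19.8 kcal/mol in free energy (low modes after Grimme, 1 atm) above the complex of the two partners at ωB97M-V/def2-TZVP//B3LYP-D3(BJ)/def2-SVP in the gas phase.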